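Here is the problem as it is set. The reaction is `[H]/N=[CH:4]\[CH2:1][C@@H:6](N)[NH:7]O>>N[CH:6]=[CH2:1].[H]/N=[CH:4]\[NH:7]O`: one molecule falls apart into two. How high is the barrier, and where does the transition state sit between reactant and products? The convention for the answer: barriers are counted from the reactant as the data set optimised it on its own; unless something else is named they are given in electronic energy, in the gas phase, at B3LYP-D3/TZVP. The energies are the RGD1 data set's own, at B3LYP-D3/TZVP; the set assigned the saddle point to this reaction with a trained classifier and reports no path followed from it at a DFT level; bond orders and charges are ours, at B3LYP-D3(BJ)/def2-SVP on the data set's geometries.

Now read the structures with me. In the reactant, C4 is the imine carbon, C1 is the methylene group next to it, C6 bears an amino group, and N7 bears a hydroxyl group. Compare the two sides and you find the changes. N7-C4 forms. C1-C4 breaks. C6-N7 breaks. C6-C1 rises to a double bond. Which atoms take part? Just C4, C1, C6 and N7, so the reacting atoms close a ring of four.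

What would you make of this with no computer at hand? A forecaster who saw only the structures reasoned that a ring of four atoms should be an unfavourable arrangement for such an exchange of bonds. It reasoned that the lone pair on N7 should attack C4 readily. It also thought that the amino group on C6 would push electron density toward C6 as N7 departs. The forecaster concluded that this help should keep the barrier from being extreme. For the geometry, it expected C6-N7 to be clearly stretched thanks to the amino group. It expected C1-C4 to be the more stretched of the two breaking bonds, though still partly intact.

How high is the climb, then? The calculation gives a barrier of 63.4 kcal/mol in electronic energy at B3LYP-D3/TZVP in the gas phase (above the reactant as the data set optimised it on its own). On the height: the blind forecast of 38.0 kcal/mol for the barrier in electronic energy at B3LYP-D3/TZVP in the gas phase (above the reactant as the data set optimised it on its own) came out 25.4 kcal/mol too low.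

And the other side of the hill? For the balance between the two sides the calculation gives a reaction energy of 15.5 kcal/mol in electronic energy at B3LYP-D3/TZVP in the gas phase (between the molecules of the two sides, each as the data set optimised it on its own). For the way back it gives a reverse barrier of 47.9 kcal/mol in electronic energy at B3LYP-D3/TZVP in the gas phase (above the separate products, each as the data set optimised it on its own).

Next, what does the four-membered ring look like at the saddle point? The calculation gives 1.56 Å for N7-C4 and 1.64 Å for C1-C4 and 2.07 Å for C6-N7 at the transition state. On the carbon-carbon bond that breaks: the forecast of 2.15 Å for C1-C4 came out 0.51 Å too long. On the carbon-nitrogen bond that breaks: the forecast of 1.98 Å for C6-N7 came out 0.09 Å too short, which counts as a hit.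

Distances are one measure; how far has each bond come in bond order? A word on definitions: bond orders are Wiberg bond orders in the IAO basis and charges are IAO charges, at B3LYP-D3(BJ)/def2-SVP on the data set's geometries. For the new bond, N7-C4 has made 75% of its change in bond order at the transition state. For the two breaking bonds, C1-C4 has made 22% of its change in bond order, and C6-N7 has made 62% of its change in bond order. You can set the two breaking bonds side by side: the bond order of C6-N7 at the transition state, 0.38, is smaller than that of C1-C4, 0.79. The bond that becomes the enamine double bond appears as C6-C1 with a bond order of 1.09 at the transition state. How evenly are the changes spread? The calculation gives a synchronicity of 0.70 at the transition state.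

Where are the charges in the ring? The calculation puts a charge of -0.32 e on C1 at the transition state and a charge of 0.10 e on C6.

Last question: where does the transition state sit overall? Averaged over the ring, the three forming and breaking bonds have made 53% of their change in bond order on average.

The answer: a barrier of 63.4 kcal/mol in electronic energy at B3LYP-D3/TZVP in the gas phase (above the reactant as the data set optimised it on its own); a central transition state.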